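`O=C1CC[N+:1](=[CH2:8])[N-:3]1.Br[C:7]#[CH:4]`

Start with what sits where. The left-hand partner has a five-membered ring that holds two nitrogens bonded to each other, then two ring methylene groups and a carbonyl carbon. The two nitrogens are N1 and N3. N3 carries the formal negative charge and sits right next to the carbonyl group. N1 carries the formal positive charge and holds C8, a methylene end outside the ring, through a double bond. C8 and N3 are both bonded to N1, so the reacting unit runs C8, N1, N3. The other partner is a small alkyne: C7 bears the bromine, C4 bears a hydrogen, and nothing else is attached to the triple bond.

Drawn out with labels, the reaction is `O=C1CC[N+:1](=[CH2:8])[N-:3]1.Br[C:7]#[CH:4]>>O=C1CC[N:1]2[CH2:8][CH:4]=[C:7](Br)[N:3]12`.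

The step drawn here, read from left to right, is a 1,3-dipolar cycloaddition of an azomethine imine to an alkyne.

Two bonds form. C8-C4 joins the methylene end to the alkyne carbon that bears the hydrogen, and N3-C7 joins the negatively charged nitrogen to the carbon that bears the bromine. C8-N1 drops to a single bond, and C4-C7, drawn triple on the left, is drawn double on the right. The product is drawn with two five-membered rings that share the bond between the two nitrogens. The new ring runs through N1, C8, C4, C7 and N3, and the bromine stays on C7, right next to N3.

That leaves the path itself. Unless something else is named, barriers are counted from the complex of the two partners and given in electronic energy, in the gas phase, at B3LYP-D3(BJ)/def2-SVP. The charges are IAO charges and the bond orders are of Wiberg's kind, in the IAO basis.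

Two distances are the ones to watch, C8-C4 and N3-C7. Once 24% of the stretch of the path in which the bonds change lies behind, the electronic energy at B3LYP-D3(BJ)/def2-SVP in the gas phase has come to 10.5 kcal/mol above the complex of the two partners; C8-C4 measures 2.31 Å (bond order 0.23), N3-C7 measures 2.46 Å (0.15).

Where does the transition state lie? The transition state comes at 31% of the stretch of the path in which the bonds change.

How high does it stand? The calculation finds a barrier of 11.0 kcal/mol at B3LYP-D3(BJ)/def2-SVP in the gas phase, in electronic energy, above the complex of the two partners. A second method gives a barrier of 14.2 kcal/mol at ωB97M-V/def2-TZVP//B3LYP-D3(BJ)/def2-SVP in the gas phase, in electronic energy, above the complex of the two partners.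

Is this transition state early or late? Early or late is judged here by the bond orders: on average the two forming bonds have come 25% of their way at the transition state (early under 40%, late over 60%), which makes it early; the place on the way, in per cent of the stretch, is a second measure.

Do the two new bonds change together or one after the other? Along the path C8-C4 changes before N3-C7.

And where on the path does each of them reach the middle of its change? C8-C4 is half changed at 42% of the stretch of the path in which the bonds change, and N3-C7 is half changed at 62% of that stretch.

The path has a single stage.

Back to the atoms C8, C4, N3 and C7, on the far side of the transition state. Once 48% of the stretch of the path in which the bonds change lies behind, the electronic energy at B3LYP-D3(BJ)/def2-SVP in the gas phase has come to 5.5 kcal/mol above the complex of the two partners; C8-C4 measures 1.95 Å (bond order 0.62), N3-C7 measures 2.22 Å (0.39).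

From the point at 48% of that stretch the energy has 62.3 kcal/mol yet to fall to the minimum at the product end of the path. The calculation gives a -56.8 kcal/mol reaction energy at B3LYP-D3(BJ)/def2-SVP in the gas phase, in electronic energy, between the minima at the two ends of the path.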